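Bonds to make and break, in `[H]/[N:1]=[CH:10]/[CH:8]=[C:4](/C)[NH2:2].C=[CH:7]C>>C=[C:7](C)[C:4](C)(/[CH:8]=[CH:10]\[NH2:1])[NH2:2]`: C4-C7 and N1-H7 form, C7-H7 breaks. In this step, as in every member of its class, a carbon-carbon bond forms, a hydrogen-nitrogen bond forms, a carbon-hydrogen bond breaks, a carbon-carbon single bond becomes a double bond, a carbon-carbon double bond becomes a single bond and a carbon-nitrogen double bond becomes a single bond; the members are steps that start from two molecules, all from a public data set and recomputed here. Membership goes by the changing bonds and by which of them share an atom, not by what else the molecules bear; the largest member has 9 non-hydrogen atoms. One molecule is an open chain: N1, which bears one hydrogen, is double-bonded to C10; C10 is single-bonded to C8; C8 is double-bonded to C4. C10 and C8 each bear one hydrogen, and C4 bears a methyl group and the amino nitrogen N2. The other molecule is propene, whose central carbon C7 bears H7, a methyl group and a double bond to the methylene end. The new carbon-carbon bond joins C7 to C4, at one end of the chain, and H7 ends up on N1, at the other end. N1-C10 drops to a single bond, C8-C10 rises to a double bond and C4-C8 drops to a single bond. At the saddle point, six of the seven named atoms form a ring, and the other labelled atom lies outside it. In the product, C4 has four non-hydrogen neighbours: C7, C8, N2 and the methyl carbon. C7 bears C4 in place of H7, N1 is an amino nitrogen carrying the former H7 and its original hydrogen, and the new double bond C8-C10 has C4 and N1 on the same side as drawn. Both barriers count from the separated molecules, at B3LYP-D3(BJ)/def2-SVP, with geometries and harmonic frequencies of that level, as ideal gases at 298.15 K and 1 atm each; in this class two molecules meet at the saddle point. Zero-point energy, thermal enthalpy and entropy all change on the way up; the first two changes, and minus the temperature times the third, make the electronic barrier a free energy of activation. A correction of +11.1 kcal/mol leads from this step's barrier of 42.6 kcal/mol in electronic energy to 53.7 kcal/mol in free energy. Two molecules become one unit at the saddle point, so free motion turns into vibration: the entropy term alone comes to +13.3 kcal/mol. Over 48 counted steps of the class: a median correction of +10.1 kcal/mol, +8.0 kcal/mol to +11.2 kcal/mol for four in five; this step's correction lies inside that range. For a further step of the class: its electronic barrier plus 10.1 kcal/mol, margin 2.1 kcal/mol: enough in at least four of five counted steps. For this step the sum is 52.7 kcal/mol, the computed barrier 53.7 kcal/mol: a gap of 1.0 kcal/mol, inside the margin.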